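Take the reaction as drawn, `N[C:6](=O)[NH:5]/[C:9](N)=[N:2]/O>>[H]/[N:5]=[C:9](\N)[N:2](O)[C:6](N)=O`, and ask what sits on the reacting atoms. C6 is a carbonyl carbon with an amino group on it, C9 carries an amino group of its own, N2 carries a hydroxyl group, and N5 carries one hydrogen. The class of this step gathers steps that start from one molecule, drawn from two public data sets and recomputed alike, in each of which, as here, a carbon-nitrogen bond forms, a carbon-nitrogen bond breaks, a carbon-nitrogen single bond becomes a double bond and a carbon-nitrogen double bond becomes a single bond. Of a structure only the changing bonds, and which of them have an atom in common, decide on membership; 9 non-hydrogen atoms is the largest member's size. What do you have in front of you? The reactant is one open chain: a urea unit joined through N5 to C9, with C9 double-bonded to N2. Which bonds change? N5-C6 breaks and C6-N2 forms, so the carbonyl carbon, with its oxygen and its amino group, passes from N5 to N2. N5-C9 rises to a double bond, and C9-N2 drops to a single bond. What is new in the product? N2 now bears C6 next to its hydroxyl group and keeps a single bond to C9, while N5 bears only its hydrogen and a double bond to C9. And at the saddle point? There the reacting atoms C6, N5, C9 and N2 form a ring of four atoms. Electronic energies in the gas phase, barriers from the minimum at the reactant end of the path; both levels on geometries from B3LYP-D3(BJ)/def2-SVP. From B3LYP-D3(BJ)/def2-SVP to ωB97M-V/def2-TZVP this step's barrier goes from 48.9 kcal/mol to 47.5 kcal/mol: by -1.4 kcal/mol. The 83 steps of its class computed alike show -0.6 kcal/mol in the median for that change, eight of ten between -2.2 kcal/mol and +4.5 kcal/mol: this step lies inside that span. The class moves by -0.6 kcal/mol in the median, by less than its allowance; on a single step the median may help or not; for a next step of this class computed alike, add the class's median to its barrier at B3LYP-D3(BJ)/def2-SVP and allow 5.1 kcal/mol either way for the barrier at ωB97M-V/def2-TZVP: of the steps counted, eight of ten or more bear that out. This step's own barriers, 48.9 kcal/mol at B3LYP-D3(BJ)/def2-SVP and 47.5 kcal/mol at ωB97M-V/def2-TZVP, differ by 1.4 kcal/mol; with the median added the sum reads 48.3 kcal/mol and misses by 0.8 kcal/mol: within the allowance. This step belongs to the 83 steps counted.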